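Reading the drawing, groups at the reacting atoms: in the furan `N#C[c:8]1[cH:1][cH:4]o[cH:2]1` the cyano group sits on C8, right next to C2, and C2 and C4 are the two ring carbons bonded to oxygen, each with one hydrogen. In acrylamide `NC(=O)[CH:3]=[CH2:9]` the carbamoyl group sits on C3, and C9 is the unsubstituted methylene end of the C9-C3 double bond. The right side is one molecule, `N#C[C:8]1=[CH:1][C@@H:4]2O[C@H:2]1[C@H:3](C(N)=O)[CH2:9]2`. The step drawn here, read from left to right, is a Diels-Alder reaction.

Two bonds form. C4-C9 joins the oxygen-bearing carbon beside C1 to the methylene end, and C2-C3 joins the oxygen-bearing carbon beside C8 to the carbon with the carbamoyl group. No link between atoms is lost; what goes are double bonds. With the furan ring written in alternating double bonds, C4-C1 drops to a single bond, C8-C2 drops to a single bond, and C9-C3 drops to a single bond, while C1-C8 rises to a double bond. The product is a bicycle: C4, C1, C8, C2, C3 and C9 make a six-membered carbon ring, and the oxygen bridges C2 and C4. Bridgehead C2 now has C8 with its cyano group on one side and C3 with its carbamoyl group on the other, and C9 is a methylene between C3 and C4.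

Each reaction energy is taken between the separate, relaxed molecules of the two sides; the energies are electronic, in the gas phase; the geometries come from B3LYP-D3(BJ)/def2-SVP and stay the same at both levels. The reaction energy of this step is -3.1 kcal/mol at B3LYP/def2-SVP, -11.9 kcal/mol at B3LYP-D3(BJ)/def2-SVP: the reaction energy shifts by -8.8 kcal/mol. Over 4,069 counted steps of this class, the same change of level shifts the reaction energy by -9.3 kcal/mol in the median, by -11.3 kcal/mol to -7.7 kcal/mol in eight of ten; among those counted, this step lies inside that span. For a further step of this class, its reaction energy at B3LYP/def2-SVP less 9.3 kcal/mol stands for the one at B3LYP-D3(BJ)/def2-SVP; 2.0 kcal/mol is the margin (how far that span reaches from its median); such a margin covers the move from one level to the other and says nothing of the error left at the second. This step by the rule: -3.1 kcal/mol less 9.3 kcal/mol comes to -12.4 kcal/mol; at B3LYP-D3(BJ)/def2-SVP the calculation gives -11.9 kcal/mol; the two values lie 0.5 kcal/mol apart, inside the margin.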